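What happens to the four-membered ring in `CC[C@H:6]1[O:1][C:9](=O)[C:2]1(C)C>>CC[CH:6]=[C:2](C)C.O=[C:9]=[O:1]`, and how high is the barrier?

Begin with the groups around that ring. C6 carries one hydrogen and an ethyl group, and it is bonded to the ring oxygen O1. C2, its neighbour on the other side, carries two methyl groups and no hydrogen. C9 is the carbonyl carbon: it holds a double bond to an oxygen outside the ring and single bonds to O1 and C2. Walk round the ring and you meet C6, O1, C9, C2 and then C6 again, so this is a cyclic ester with four ring atoms. C6 is also the one stereocentre as drawn.

Now read the right side of the arrow, where `CC[CH:6]=[C:2](C)C` and `O=[C:9]=[O:1]` stand. The small molecule holds C9, O1 and the carbonyl oxygen, and the alkene holds C2 and C6 with all their groups. To get there, two bonds break: C2-C9 and C6-O1. The link between C2 and C6 remains, and C2-C6 rises to a double bond. O1-C9 rises to a double bond as well, so C9 ends with a double bond to each of its two oxygens. Every one of the four ring bonds changes, and the right side has no ring at all. No hydrogen changes its place: the one on C6 stays on C6, and the ethyl group and both methyl groups come through untouched. The stereocentre is gone too, as the alkene drawn has none.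

That is what the structures tell us. The height of the pass between the two sides has to come from the calculation.

Each number in a solvent rests on single points at the gas-phase geometries, in electronic energy at B3LYP-D3(BJ)/def2-SVP, and is set against the gas phase; the barrier is counted from the minimum at the reactant end of the path; up to 0.5 kcal/mol counts as about the same.

The calculation gives this step a barrier of 35.7 kcal/mol in the gas phase.

The conductor-like model lowers the barrier by 3.0 kcal/mol in acetonitrile and lowers it by 1.5 kcal/mol in toluene.

SMD lowers the barrier by 2.6 kcal/mol in acetonitrile and lowers it by 0.9 kcal/mol in toluene.

The two continuum models part most for toluene: SMD gives a barrier 0.6 kcal/mol higher than the conductor-like model.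

By charge is meant the IAO charge.

The labelled atoms are the four ring atoms as drawn, C2, C6, O1 and C9: at them C2-C9 and C6-O1 break, C2-C6 rises to a double bond and O1-C9 rises to a double bond.

At the transition state the labelled atoms bear 0.26 e more charge, signs aside, than at the reactant end of the path.

Take 100 steps computed alike whose labelled atoms bear over 0.10 e more charge, signs aside, at the transition state: acetonitrile in the conductor-like model lowers the barrier in 64 of them, leaves it about the same in 20 and raises it in 16; this step is among the 64 with the lower barrier; in SMD acetonitrile lowers this step's barrier.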